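The case under discussion is drawn as `F[B-:4](F)([CH2:1][CH:5]=[CH2:6])[N+:9](Cc1ccccc1)=[CH2:2]>>F[B:4](F)[N:9](Cc1ccccc1)[CH2:2][CH2:6][CH:5]=[CH2:1]`. On the left, two fluorine atoms and a formal negative charge sit on B4, a benzyl group and a formal positive charge sit on N9, and B4 and N9 are bonded to each other. C1 is the methylene end of an allyl chain attached to B4, with C5 as its middle carbon and C6 as its terminal methylene; C2 is a methylene end, doubly bonded to N9. As drawn, from left to right, this step is a transfer of the allyl group from boron to the imine carbon within the adduct of an allylborane with an imine, over a ring of six, giving an aminoborane. The reactant, `[CH2:6]=[CH:5][CH2:1][B-:4](F)(F)[N+:9](=[CH2:2])Cc1ccccc1`, is one molecule, and the product, `[CH2:1]=[CH:5][CH2:6][CH2:2][N:9](Cc1ccccc1)[B:4](F)F`, is one molecule as well, with no formal charge on any atom. On the product side, C6-C2 is a new bond, joining the terminal methylene of the former allyl chain to the former imine carbon. C1-B4 is gone, which leaves B4 with three bonded atoms in place of four. Within the chain, C5-C1 rises to a double bond and C6-C5 drops to a single bond, and C1 is now the methylene end of that double bond. N9-C2 drops to a single bond. N9 in the product bears a chain of four carbons: C2, C6, C5 and C1. A single level serves throughout, B3LYP-D3(BJ)/def2-SVP in the gas phase, for geometries and harmonic frequencies too; throughout this class one molecule becomes another; the two reaction energies told here are taken between the reactant and the product, each at its lowest located minimum, as the product side's energy less the reactant side's; 298.15 K, every species an ideal gas at 1 atm; the entropy term means minus the temperature times the entropy of the product side less that of the reactant side, so lost entropy shows as a plus. This step's reaction energy: -24.5 kcal/mol in electronic energy, -23.2 kcal/mol in free energy; the correction is +1.3 kcal/mol. The correction splits into +1.7 kcal/mol from zero-point energy and thermal enthalpy and -0.4 kcal/mol from the entropy term. Whatever the class, over 17,607 computed steps in which one molecule becomes another, the largest with 26 non-hydrogen atoms, +0.1 kcal/mol is the median correction, and from -1.6 kcal/mol to +3.1 kcal/mol lie four in five; for any such step of a class not counted here the rule by the count of molecules lets the electronic reaction energy stand as the estimate; margin 3.0 kcal/mol. For the 192 steps counted in this class alone the correction has a median of +1.5 kcal/mol and spans +0.5 kcal/mol to +2.6 kcal/mol in four cases of five; the step told here stands inside that range. Knowing the class sharpens the estimate: add 1.5 kcal/mol to the electronic reaction energy of a further step to reach the one in free energy, margin 1.1 kcal/mol, and at least four in five of the counted corrections lie that near the median; the two margins come from how far the corrections scatter; the error of the level itself is in neither; a class whose margin is over half of its median (1.1 kcal/mol on 1.5 kcal/mol) settles the correction's sign in four cases of five and leaves its size between +0.5 kcal/mol and +2.6 kcal/mol: the sign carries over, the amount does not. On this step the rule by the count of molecules adds nothing: -24.5 kcal/mol against -23.2 kcal/mol computed, 1.3 kcal/mol apart, inside the count's margin of 3.0 kcal/mol. By the class's rule the estimate is -24.5 kcal/mol plus 1.5 kcal/mol, or -23.0 kcal/mol: a gap of 0.2 kcal/mol to the computed -23.2 kcal/mol, inside that rule's margin of 1.1 kcal/mol; here the class's rule comes nearer.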